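`C/[CH:2]=[N+:8](/C)[O-:3].CCOC[C:4]#[CH:6]`

Five atoms form the ring in which the bonds change: C2, N8 and O3 of `C/[CH:2]=[N+:8](/C)[O-:3]`, and C4 and C6 of the alkyne `CCOC[C:4]#[CH:6]`. Drawn as a whole, the step of the ethoxy member is `C/[CH:2]=[N+:8](/C)[O-:3].CCOC[C:4]#[CH:6]>>CCOC[C:4]1=[CH:6][C@@H:2](C)[N:8](C)[O:3]1`. Two bonds form in this step, C2-C6 and O3-C4, and they close a five-membered ring in the product. C2-N8 drops to a single bond, and C6-C4 is drawn triple in the alkyne and double in the product. The fluoro member carries the alkyne `FC[C:4]#[CH:6]`, and the rest of its reaction is drawn alike. The varied group is ethoxy in one member and fluoro in the other. It stands on no reacting atom: a methylene carbon lies between it and C4, an atom that gains a bond to O3.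

What does a change at this position do to the barrier? Does the transition state differ at O3-C4, the new bond at that end of the ring, or at C2-C6, the new bond at the other end? And do the charges on the reacting atoms differ between the members?

For the energies, unless something else is named, barriers are counted from the separated molecules and given in electronic energy, in the gas phase, at ωB97M-V/def2-TZVP//B3LYP-D3(BJ)/def2-SVP. For this pair, going from the fluoro member to the ethoxy member raises the barrier in electronic energy above the separated molecules at ωB97M-V/def2-TZVP//B3LYP-D3(BJ)/def2-SVP in the gas phase by 2.4 kcal/mol, from 11.1 kcal/mol to 13.5 kcal/mol. For the structures at the saddle point, charges are IAO charges and bond orders are Wiberg bond orders in the IAO basis, at B3LYP-D3(BJ)/def2-SVP. The bond to ask about next is O3-C4, then C2-C6, then the charges on C2, O3, C6 and C4. The two members are about the same in the C2-C6 distance, the O3-C4 distance, the charge on C2, the charge on O3, the charge on C6 and the charge on C4, all at the transition state. On the position of the saddle point along the path, the transition state is early in both members. The step ends in the ring of the product, and at that end of the path the reaction energy in electronic energy between the separate, relaxed molecules of the two sides at ωB97M-V/def2-TZVP//B3LYP-D3(BJ)/def2-SVP in the gas phase for the fluoro member, -51.0 kcal/mol, is lower than that for the ethoxy member, -49.5 kcal/mol. The method used for the geometries supplies a second pair of barriers: the barrier in electronic energy above the separated molecules at B3LYP-D3(BJ)/def2-SVP in the gas phase for the ethoxy member, 8.1 kcal/mol, is higher than that for the fluoro member, 5.8 kcal/mol.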